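I start with what the forecaster had: the structures, the bonds that change, the level and the medium. It had no number at all. So I read the drawing as it did.

The reaction as drawn is `CC[NH+:9](CC)[BH3-:8].C[C:6](CF)=[O:1]>>CC[N:9](CC)[BH2:8].C[C@H:6](CF)[OH:1]`. The step drawn here, read from left to right, is a transfer of two hydrogens from an amine borane to a carbonyl group. Partner A is `[BH3-:8][NH+:9](CC)CC`, which bears H8, H9, B8 and N9, and partner B is `C[C:6](=[O:1])CF`, which bears O1 and C6.

I read partner A atom by atom. N9 carries two ethyl groups and H9. B8 is bonded to N9 and carries H8. N9 bears a formal plus charge and B8 a formal minus charge. Now partner B. C6 carries a methyl group and a fluoromethyl group, and it is double-bonded to O1. On the right of the arrow, the former H8 sits on C6 and the former H9 sits on O1. I count two bonds that form, H8-C6 and H9-O1. I count two that break, B8-H8 and H9-N9. C6-O1 drops to a single bond.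

Now the reasoning from the structures alone. The forecaster reasoned that H8 would go to C6 as a hydride. It reasoned that H9 would go to O1 as a proton. It thought the two transfers would assist each other. The forecaster argued that the fluoromethyl group would make C6 a better hydride acceptor. The forecaster pictured a cyclic arrangement of the reacting atoms and judged it favourable. The forecaster concluded that these two features would lower the barrier. Then it turned to the amine side. The forecaster reasoned that the ethyl groups would make H8 more hydridic and H9 less acidic. It expected B8-H8 to stretch more than H9-N9 at the transition state. Last came the position of the saddle point. The forecaster judged that balanced bond changes and an exothermic reaction would make the transition state central.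

That is the forecast. Now I go to the calculation, and I take the energy profile now. What follows is electronic energy at ωB97M-V/def2-TZVP on geometries from B3LYP-D3(BJ)/def2-SVP in the gas phase, with each barrier counted from the separated molecules, wherever nothing else is named.

How do the two ends of the step compare? The calculation gives a -19.7 kcal/mol reaction energy in electronic energy between the separate, relaxed molecules of the two sides at ωB97M-V/def2-TZVP//B3LYP-D3(BJ)/def2-SVP in the gas phase.

How high is the pass between them? The climb comes out as a 6.7 kcal/mol barrier in electronic energy above the separated molecules at ωB97M-V/def2-TZVP//B3LYP-D3(BJ)/def2-SVP in the gas phase. The blind forecast of 21.0 kcal/mol for the barrier in electronic energy above the separated molecules at ωB97M-V/def2-TZVP//B3LYP-D3(BJ)/def2-SVP in the gas phase lies 14.3 kcal/mol over the calculated value.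

I want to see what goes on inside that climb. Shape comes next. The electronic distortion energy of partner B at B3LYP-D3(BJ)/def2-SVP in the gas phase, 18.3 kcal/mol, is smaller than that of partner A, 20.8 kcal/mol. The contact between the partners has its own term. The calculation has an electronic interaction energy of -39.9 kcal/mol between the two distorted partners at the transition state at B3LYP-D3(BJ)/def2-SVP in the gas phase.

Which orbital pair faces the step? The gap from the HOMO of partner B to the LUMO of partner A at B3LYP-D3(BJ)/def2-SVP, 7.9 eV, is larger than the gap from the HOMO of partner A to the LUMO of partner B at B3LYP-D3(BJ)/def2-SVP, 6.4 eV.

Now charge. By bond order is meant the Wiberg bond order in the IAO basis, by charge the IAO charge, at B3LYP-D3(BJ)/def2-SVP. Partner A has given up 0.31 e of charge at the transition state, and partner B has taken up 0.31 e of charge at the transition state. I want to know where it goes, atom by atom. O1 shows a charge of -0.43 e on O1 at the reactant end of the path and a charge of -0.58 e on O1 at the transition state. B8 shows a charge of -0.36 e on B8 at the reactant end of the path and a charge of -0.15 e on B8 at the transition state. H8 shows a charge of -0.06 e on H8 at the reactant end of the path and a charge of 0.05 e on H8 at the transition state.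

Now the geometry, one bond at a time. I take B8-H8 now. The optimised structures have a B8-H8 distance of 1.23 Å at the reactant end of the path and a B8-H8 distance of 1.39 Å at the transition state. The forecast of 1.38 Å for B8-H8 is 0.01 Å shorter than the calculated value and counts as a hit.

I move to the other breaking bond. In the calculation H9-N9 goes from an H9-N9 distance of 1.03 Å at the reactant end of the path to an H9-N9 distance of 1.14 Å at the transition state. The forecast of 1.20 Å for H9-N9 is 0.06 Å longer than the calculated value and counts as a hit.

The forming bonds are still open. The saddle point has an H8-C6 distance of 1.34 Å and an H9-O1 distance of 1.37 Å.

Does the path break into parts? Along the path the bonds change in one stage.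

One question remains: how far have the bonds come at the saddle point? B8-H8 has covered 51% of the way to its product bond order at the transition state. H8-C6 has covered 49% of the way to its product bond order. H9-N9 has covered 30% of the way to its product bond order, and H9-O1 has covered 30% of the way to its product bond order. On average the four forming and breaking bonds stand at 40% of their change in bond order. The blind forecast that the transition state would be central does not hold: the saddle point is early.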